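`N#C[C:7]([CH:2]=[CH2:4])=[CH2:3].C/[CH:9]=[CH:1]/[N+](=O)[O-]>>C[C@H:9]1[CH2:3][C:7](C#N)=[CH:2][CH2:4][C@@H:1]1[N+](=O)[O-]`

`C[C:7]([CH:2]=[CH2:4])=[CH2:3].C/[CH:9]=[CH:1]/[N+](=O)[O-]>>C[C:7]1=[CH:2][CH2:4][C@H:1]([N+](=O)[O-])[C@@H:9](C)[CH2:3]1`

The two reactions drawn here belong to one class: read from left to right, each is a Diels-Alder reaction.

Both reactions use the same partner, a nitroalkene with a double bond between C9 and C1. C9 carries a methyl group, C1 carries a nitro group, and these two groups stand trans across the double bond. The other molecule in each case is a butadiene with the carbon chain C4, C2, C7, C3: double bonds C4-C2 and C7-C3 flank the single bond C2-C7, and the ends C4 and C3 are methylene carbons. Two new carbon-carbon single bonds form, C4-C1 and C3-C9, and no bond breaks. C4-C2, C7-C3 and C1-C9 each drop to a single bond, while C2-C7 rises to a double bond. The one group that is changed stands on C7: a cyano group in the cyano member, a methyl group in the methyl member. C7 is an inner carbon of the diene. It forms no new bond to another atom, and it lies directly next to C3, one end of the new bond C3-C9. Each product is a cyclohexene, its ring running C1, C4, C2, C7, C3, C9. The ring double bond lies between C2 and C7, with the changed group on C7, the methyl group on C9 and the nitro group on C1.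

At 1.0 kcal/mol or less a gap counts as too close to call; either member's barrier starts from the separated molecules; electronic energy and the gas phase apply to every barrier here; both levels use one set of geometries, optimised at B3LYP-D3(BJ)/def2-SVP. Each member's transition state is the endo one; the exo paths are not compared here. For the cyano member the barrier at B3LYP-D3(BJ)/def2-SVP is 11.2 kcal/mol, for the methyl member it is 10.1 kcal/mol; the gap is 1.1 kcal/mol, and the lower barrier is the methyl member's. The cyano member comes to a barrier of 15.6 kcal/mol at B3LYP-D3(BJ)/def2-TZVP, the methyl member to one of 14.5 kcal/mol; between the two lies a gap of 1.1 kcal/mol, the methyl member being the lower. The barriers move by +4.4 kcal/mol for the cyano member and by +4.4 kcal/mol for the methyl member between B3LYP-D3(BJ)/def2-SVP and B3LYP-D3(BJ)/def2-TZVP; the gap, the methyl member's barrier less the cyano member's, stays at -1.1 kcal/mol: unchanged to the tenth. Taking the counted pairs of the class together, 3,505 pairs of 3,749 reactions, the same change of level moves a barrier by 4.1 kcal/mol in the median and a pair's gap by 0.3 kcal/mol, sizes without sign; eight of ten gaps move by 0.7 kcal/mol or less; where the gap is called at B3LYP-D3(BJ)/def2-SVP, in 2,051 pairs, the order holds at B3LYP-D3(BJ)/def2-TZVP in 1,809, turns in 2 and is too close to call in 240; the count takes in this pair too. For a further pair of this class, the estimate of the gap at B3LYP-D3(BJ)/def2-TZVP is the gap at B3LYP-D3(BJ)/def2-SVP, to within 0.7 kcal/mol in eight cases of ten; the barriers themselves move at least twice as far: 4.1 kcal/mol in the median against 0.3 kcal/mol; what is counted is what the change of level does to a pair's gap, not the error of either level. Here the gap moves by 0.0 kcal/mol, which is within the allowance of 0.7 kcal/mol; and the order stands: the lower barrier is the methyl member's at B3LYP-D3(BJ)/def2-SVP and at B3LYP-D3(BJ)/def2-TZVP.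

How often such an estimate holds was counted on some computed cases of the class; for further cases it may hold less often.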